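At the reactant end of the path every bond is still as drawn on the left of this reaction: `Clc1ccc(/[CH:7]=[S+:3]/[O-:4])cc1.COC[C:9]#[CH:8]>>COC[C:9]1=[CH:8][C@@H:7](c2ccc(Cl)cc2)[S:3][O:4]1`. The step drawn here, read from left to right, is a 1,3-dipolar cycloaddition of a sulfine (a thiocarbonyl oxide) to an alkyne.

On the left stand two separate molecules. In the first, C7 carries a hydrogen and an aromatic ring with a chlorine opposite the point of attachment. C7 is double-bonded to S3, and S3 is joined to O4. The drawing puts a formal plus charge on S3 and a formal minus charge on O4, so the three atoms C7, S3 and O4 form a chain with C7 and O4 at its ends. The second molecule is a terminal alkyne: C8 carries a hydrogen, C9 carries the methoxymethyl group, and the two are joined by a triple bond.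

On the right these two molecules have become one. Two new bonds are drawn, C7-C8 and O4-C9, and they close a five-membered ring of C7, S3, O4, C9 and C8. C7-S3 drops to a single bond. C8-C9 is triple on the left and double on the right. The formal charges on S3 and O4 are gone, and C7 is now a stereocentre, bonded to its hydrogen, the aromatic ring, C8 and S3.

Where does the transition state lie on the way between these two drawings? The transition state lies at 37% of the stretch of the path in which the bonds change.

Bond orders enter from here on, and charges are IAO charges and bond orders are Wiberg bond orders in the IAO basis. How far have the bond changes come at that point? Judged by how far the bond changes have come at the transition state, 30% on average (under 40% early, over 60% late), the transition state is early; the per cent of the stretch says where it lies on the way, which is another measure.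

Energies are needed next, and unless something else is named, an energy here is an electronic energy at B3LYP-D3(BJ)/def2-SVP in the gas phase, and a barrier is counted from the complex of the two partners. How high does the transition state stand? The calculation gives a 14.5 kcal/mol barrier in electronic energy above the complex of the two partners at B3LYP-D3(BJ)/def2-SVP in the gas phase. Beside it stands a 21.3 kcal/mol barrier in electronic energy above the complex of the two partners at ωB97M-V/def2-TZVP//B3LYP-D3(BJ)/def2-SVP in the gas phase.

Along the path the bonds change in one stage. Where do C7-C8 and O4-C9 stand on the far side of the saddle point? At 51% of the stretch of the path in which the bonds change the electronic energy at B3LYP-D3(BJ)/def2-SVP in the gas phase is 11.0 kcal/mol above the complex of the two partners, with C7-C8 at 1.97 Å (bond order 0.60), O4-C9 at 2.05 Å (0.45).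

And what do the same two bonds show at the last point worth a look? At 98% of that stretch the energy is -38.1 kcal/mol, with C7-C8 at 1.57 Å (bond order 0.97), O4-C9 at 1.44 Å (0.98).

The point at 98% of that stretch is not the path's end: its energy stands 19.5 kcal/mol above the minimum at the product end of the path. For the step as a whole the calculation arrives at a -57.6 kcal/mol reaction energy in electronic energy between the minima at the two ends of the path at B3LYP-D3(BJ)/def2-SVP in the gas phase. A basis as small as def2-SVP describes oxidised sulfur poorly. B3LYP-D3(BJ)/def2-SVP puts this step's reaction energy too low: on the same geometries ωB97M-V/def2-TZVP gives -50.0 kcal/mol.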